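The tert-butyl member: `[CH:5]#[CH:6].CC(C)(C)[S:3][OH:4]>>CC(C)(C)[S@:3]([CH:6]=[CH2:5])=[O:4]`. The 4-(methoxycarbonyl)phenyl member: `[CH:5]#[CH:6].COC(=O)c1ccc([S:3][OH:4])cc1>>COC(=O)c1ccc([S@:3]([CH:6]=[CH2:5])=[O:4])cc1`. Taken from left to right as drawn, the one reaction is a syn addition of a sulfenic acid to an alkyne over five centres, giving the vinyl sulfoxide and so is the other.

Same in both: the left-hand side is two molecules, the alkyne with its carbons C5 and C6 and a sulfenic acid in which S3 carries O4 and O4 carries H4. The right-hand side is one molecule, a vinyl sulfoxide. It has two bonds that the left-hand side does not have, C5-H4 and C6-S3, and O4-H4 is gone. C5-C6 is drawn triple on the left and double on the right. The sulfur-oxygen bond is drawn single on the left and double on the right. On the right, C5 is the methylene end of the vinyl group and C6 is the carbon bonded to S3.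

One group changes from member to member: the group on S3. In the tert-butyl member, it is bonded to S3 through a central carbon that carries three methyl groups. In the 4-(methoxycarbonyl)phenyl member, it is a phenyl ring bonded to S3 through one ring carbon, with the methoxycarbonyl group on the ring carbon opposite. On both sides of each reaction the group stands on S3, itself an atom whose bonds change.

Reaction energies are ranked with their signs, the more negative being the lower, and not ranked at 1.0 kcal/mol or less apart; for both members the reaction energy is taken between the separate, relaxed molecules of the two sides, right-hand side less left-hand side; neither kind of energy has structures of its own: structures and harmonic frequencies are those of B3LYP-D3(BJ)/def2-SVP; neither the level nor the medium changes: each number is a reaction energy at B3LYP-D3(BJ)/def2-SVP in the gas phase; the zero-point-corrected energy of a molecule is its electronic energy together with what its harmonic vibrations hold at absolute zero. For the reaction energy in electronic energy the calculation returns -29.6 kcal/mol for the tert-butyl member and -25.2 kcal/mol for the 4-(methoxycarbonyl)phenyl member; the tert-butyl member's reaction energy is the lower of the two, by 4.4 kcal/mol. The tert-butyl member's reaction energy in the zero-point-corrected energy amounts to -26.5 kcal/mol, the 4-(methoxycarbonyl)phenyl member's to -22.2 kcal/mol; the tert-butyl member's reaction energy is the lower of the two, by 4.3 kcal/mol. The difference, the 4-(methoxycarbonyl)phenyl member's reaction energy less the tert-butyl member's, is itself a reaction energy: that of a formal exchange, the 4-(methoxycarbonyl)phenyl member's reaction run forwards and the tert-butyl member's run backwards. As the kind of energy changes, the tert-butyl member's reaction energy shifts by +3.1 kcal/mol, the 4-(methoxycarbonyl)phenyl member's by +3.0 kcal/mol; that takes the difference from +4.4 kcal/mol to +4.3 kcal/mol: a change of 0.1 kcal/mol. From 172 reactions of this class 217 pairs were formed and counted: signs aside, the median is 2.9 kcal/mol for a reaction energy's shift and 0.1 kcal/mol for a difference's change, and 0.2 kcal/mol bounds the change in eight pairs out of ten; a lower member is named in electronic energy in 144 pairs; in the zero-point-corrected energy that member stays lower in 143, gives way in none, and the call is too close in 1; this pair was itself counted. On a further pair from this class, the difference in the zero-point-corrected energy can be put equal to the one in electronic energy, a rule that is off by 0.2 kcal/mol or less eight times out of ten; the lower member stays the lower in 143 of 144 pairs that can be ranked; single reaction energies are shifted at least twice as much, 2.9 kcal/mol against 0.1 kcal/mol in the median; what is measured is the change of the kind of energy, not the error of the harmonic treatment. The rule, applied to this pair, misses by 0.1 kcal/mol, within the 0.2 kcal/mol allowed; in electronic energy as in the zero-point-corrected energy, the lower reaction energy belongs to the tert-butyl member.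

How often such an estimate holds was counted on some computed cases of the class; for further cases it may hold less often.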